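`c1ccc(O[CH2:6][C:1][Cl:7])cc1`

A chlorine sits on one reacting carbon, C1, and a phenoxy group sits on its neighbour, C6, in the reaction as drawn: `c1ccc(O[CH2:6][C:1][Cl:7])cc1>>c1ccc(O/[CH:6]=[CH:1]/[Cl:7])cc1`. The step drawn here, read from left to right, is a 1,2-shift of hydrogen in a singlet carbene. The molecule on the left, `[Cl:7][C:1][CH2:6]Oc1ccccc1`, is a phenyl ether with a short two-carbon chain on its oxygen. Counted on the drawing, it has eight carbons, one oxygen and one chlorine. The six-membered phenyl ring stands on that oxygen, and the oxygen in turn stands on C6. C6 has four neighbours: the oxygen, C1, the hydrogen here named H6 and a second hydrogen. C1 is drawn with two bonds, one to Cl7 and one to C6. This two-bonded carbon is the carbene centre, and the chlorine is the one group it carries. So the carbon holding the oxygen and the carbon holding the chlorine stand side by side, joined by a single bond as drawn. The ring is a plain phenyl with no further groups on it, and none of its bonds change. Nothing in the drawing carries a formal charge. The step involves this one molecule alone, and the same atoms stand on both sides of the arrow. The hydrogen H6 is the atom that changes place. The H6-C6 bond breaks, and the H6-C1 bond forms. C6-C1 rises to a double bond. On the right, `[Cl:7]/[CH:1]=[CH:6]/Oc1ccccc1` has C6 bearing the phenoxy group and one hydrogen, and C1 bearing Cl7 and the former H6. In this class one molecule passes through the saddle point; level, geometries and harmonic frequencies: B3LYP-D3(BJ)/def2-SVP, gas phase; both barriers count from the reactant at its lowest located minimum. Added here is the change in zero-point energy, the energy that a molecule's vibrations keep even at absolute zero. In electronic energy 11.9 kcal/mol, with zero-point energy 9.8 kcal/mol: this reaction's correction comes to -2.1 kcal/mol. 117 reactions of the class are counted: their median correction is -2.0 kcal/mol, and four of five run from -2.6 kcal/mol to -1.6 kcal/mol. What to try on a further reaction of the class: take off 2.0 kcal/mol, allow a margin of 0.6 kcal/mol; at least four cases in five stayed inside that. For this reaction the median correction gives 9.9 kcal/mol, the computed barrier 9.8 kcal/mol: a gap of 0.1 kcal/mol, inside the margin.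

How often such an estimate holds was counted on some computed cases of the class; for further cases it may hold less often.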